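`CC(=O)C[S:7]C.C=CC[CH2:8][Br:5]`

Two groups flank the sulfur atom S7 of the sulfide: a methyl group and a methylene group that leads on to a ketone carbonyl. The carbon C8 is a primary carbon: it bears the bromine atom Br5 and a chain of three further carbons ending in a terminal double bond. The carbonyl carbon and the nearer carbon of the double bond each stand two bonds from a reacting atom. The reaction as drawn is `CC(=O)C[S:7]C.C=CC[CH2:8][Br:5]>>C=CC[CH2:8][S@+:7](C)CC(C)=O.[Br-:5]`. On the right, S7 has three carbon neighbours and a positive formal charge, and Br5 stands alone as bromide. Two bonds change: S7-C8 forms and C8-Br5 breaks. As drawn, from left to right, this step is a bimolecular alkylation of a sulfide by an alkyl halide to a sulfonium salt.

From these structures the forecaster pictured S7 attacking C8 from the back side and Br5 departing. It reasoned that a polarizable sulfur and a good leaving group would make this a single passage through one transition state. The forecaster thought the carbonyl group would pull some electron density from S7 and raise the barrier a little. It judged that the double bond would matter only modestly at C8. An ion pair would arise from two neutral molecules, and the forecaster concluded that the transition state would be late. It also reasoned that C8-Br5 would loosen first and that S7-C8 would tighten as the charge shifted.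

For the numbers along the path, the level is B3LYP-D3(BJ)/ma-def2-SVP (with p functions on hydrogen) in a conductor-like polarizable continuum model of acetonitrile and the energies are given in electronic energy, unless something else is named; a barrier is counted from the complex of the two partners; the geometries were optimised in that medium too. The bond orders are of Wiberg's kind, in the IAO basis. The calculation traces the path from the reactant end to the product end. The blind forecast that the path would run in one stage holds: the path has a single stage.

Where does the transition state lie? The transition state lies at 48% of the stretch of the path in which the bonds change. The atoms to look at next are S7, C8 and Br5. 49% into the stretch of the path in which the bonds change, the electronic energy at B3LYP-D3(BJ)/ma-def2-SVP (with p functions on hydrogen) in a conductor-like polarizable continuum model of acetonitrile stands at 17.2 kcal/mol above the complex of the two partners; S7-C8 is 2.49 Å long (bond order 0.38), C8-Br5 is 2.59 Å long (0.42). As to where the saddle point stands: the blind forecast that the transition state would be late does not hold: judged by how far the bond changes have come at the transition state, 46% on average (under 40% early, over 60% late), the transition state is central; the per cent of the stretch says where it lies on the way, which is another measure. On the sequence of the two bond changes, the blind forecast that C8-Br5 would change before S7-C8 along the path has the numbers leaning in its favour: the bond orders put C8-Br5 ahead, though it does not lead by enough on every measure for a firm call.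

The climb to the saddle point comes out as a barrier of 22.8 kcal/mol in electronic energy above the complex of the two partners at ωB97M-V/def2-TZVP//B3LYP-D3(BJ)/ma-def2-SVP (with p functions on hydrogen) in a conductor-like polarizable continuum model of acetonitrile. Beside this stands a barrier of 17.3 kcal/mol in electronic energy above the complex of the two partners at B3LYP-D3(BJ)/ma-def2-SVP (with p functions on hydrogen) in a conductor-like polarizable continuum model of acetonitrile. The blind forecast of 22.0 kcal/mol for the barrier in electronic energy above the complex of the two partners at B3LYP-D3(BJ)/ma-def2-SVP (with p functions on hydrogen) in a conductor-like polarizable continuum model of acetonitrile was 4.7 kcal/mol too high.

Then the atoms S7 and Br5 on either side of C8 call for a second look. 95% into the stretch of the path in which the bonds change, the electronic energy at B3LYP-D3(BJ)/ma-def2-SVP (with p functions on hydrogen) in a conductor-like polarizable continuum model of acetonitrile stands at 4.4 kcal/mol above the complex of the two partners; S7-C8 is 2.00 Å long (bond order 0.85), C8-Br5 is 3.01 Å long (0.05). The point at 95% of that stretch is not the path's end: its energy stands 9.4 kcal/mol above the minimum at the product end of the path. For the whole step the calculation gives a reaction energy of -5.0 kcal/mol in electronic energy between the minima at the two ends of the path at B3LYP-D3(BJ)/ma-def2-SVP (with p functions on hydrogen) in a conductor-like polarizable continuum model of acetonitrile.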